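Two bonds have to be made in `N#C/[CH:7]=[CH:3]\[CH:5]=[CH2:6].CCOC(=O)[C:9]#[CH:4]>>CCOC(=O)[C:9]1=[CH:4][CH2:6][CH:5]=[CH:3][C@@H:7]1C#N`: C6-C4 and C7-C9. Among the drawn bonds, none is lost altogether.

The step drawn here, read from left to right, is a Diels-Alder reaction with an alkyne as the dienophile. Turning an acyl group about its bond to the alkyne carbon can give more than one saddle point, and only one of them is given here, so its barrier is not shown to be the lowest; in a check of twelve reactions of ester and ketone alkynes (b3lyp-d3bj with def2-svp, three starts each, one group turned) two or three were found, the next about as high as the lowest on ten.

What are the two molecules? The diene is a chain of four carbons, C7, C3, C5 and C6, with double bonds at C3-C7 and C6-C5. Its end C6 is a methylene, and its other end C7 carries a hydrogen and the cyano group. The alkyne is ethyl propiolate: C4 is its terminal carbon, with one hydrogen, and C9 carries the ethyl ester group through the carbonyl carbon.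

Which atoms meet? The methylene end C6 meets the hydrogen-bearing alkyne carbon C4, and the cyano-bearing C7 meets the ester-bearing C9.

What becomes of the bonds already there? C3-C7 drops to a single bond, C6-C5 drops to a single bond, C5-C3 rises to a double bond, and C4-C9 drops to a double bond.

What is new in the product? It holds a six-membered carbon ring, in which C7 bears the cyano group and a hydrogen, C6 two hydrogens, C4 one hydrogen and C9 the ester group.

On geometries from B3LYP-D3(BJ)/def2-SVP throughout: electronic energies in the gas phase, with barriers from the separated molecules. 21.4 kcal/mol at M06-2X/def2-TZVP, 21.8 kcal/mol at ωB97M-V/def2-TZVP: this step's barrier moves by +0.4 kcal/mol between the two. Its class, 377 steps computed alike, has a median of +0.2 kcal/mol for that change, with eight of ten from -0.3 kcal/mol to +0.7 kcal/mol: this step lies inside that span. The class's median move, +0.2 kcal/mol, is slight, and the allowance is what counts; for a next step of this class computed alike, add the class's median to its barrier at M06-2X/def2-TZVP and allow 0.5 kcal/mol either way for the barrier at ωB97M-V/def2-TZVP: eight of ten or more of the counted steps lay inside. Taken as it is, this step's barrier at M06-2X/def2-TZVP misses the one at ωB97M-V/def2-TZVP by 0.4 kcal/mol; the sum with the median is 21.6 kcal/mol, 0.2 kcal/mol the distance left: within the allowance. This step is not among the 377 steps counted.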